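The step is drawn as `Br[c:6]1o[cH:7][cH:2][cH:9]1.c1coc(C[CH:3]=[O:1])c1>>Br[C@@:6]12O[C@@H:7]([CH:2]=[CH:9]1)[C@@H:3](Cc1ccco1)[O:1]2`. C6 carries the bromine and is bonded to the ring oxygen and to C9. C7, on the other side of that ring oxygen, carries a hydrogen and is bonded to C2. C3 is the aldehyde carbon: it is double-bonded to O1 and joined to a methylene group, which leads to a second five-membered ring with one oxygen. As drawn, from left to right, this step is a hetero-Diels-Alder reaction of a diene with a heterodienophile. Two bonds form, C7-C3 and C6-O1, and the carbon and oxygen of the aldehyde bridge C7 and C6 in the product. C3-O1 drops to a single bond, C2-C9 rises to a double bond, and C7-C2 and C9-C6 drop to single bonds. C6 ends up carrying the bromine, the ring oxygen and O1. In the transition state the reacting atoms form a ring of six atoms, and its shape is endo.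

How high is the barrier of this step, from which starting point is it counted, and how far does the number move with the level of theory? The level is ωB97M-V/def2-TZVP//B3LYP-D3(BJ)/def2-SVP in the gas phase, the energies are given in electronic energy and a barrier is counted from the separated molecules, unless something else is named. The calculation gives a barrier of 22.1 kcal/mol above the separated molecules, in electronic energy at ωB97M-V/def2-TZVP//B3LYP-D3(BJ)/def2-SVP in the gas phase. The minimum at the reactant end of the path is the complex of the two partners, and the same saddle point has a barrier of 27.7 kcal/mol above the complex of the two partners, in electronic energy at ωB97M-V/def2-TZVP//B3LYP-D3(BJ)/def2-SVP in the gas phase. How far apart do the two zeros lie for the level of the geometry? Counted from the complex of the two partners the barrier in electronic energy at B3LYP-D3(BJ)/def2-SVP in the gas phase is 7.1 kcal/mol higher than counted from the separated molecules. The depth of the complex is no sharp number here: in a double-zeta basis close partners borrow each other's basis functions, and that lowers both the complex and the transition state by a few kcal/mol against the separated molecules.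

The next question concerns the method, with the geometries held fixed. One set of structures, the saddle point and the minima on both sides as optimised at B3LYP-D3(BJ)/def2-SVP, gives a barrier in electronic energy above the separated molecules in the gas phase of 20.4 kcal/mol at B3LYP-D3(BJ)/def2-SVP, 27.9 kcal/mol at B3LYP/6-31G(d), 18.3 kcal/mol at B3LYP-D3(BJ)/6-31G(d), 17.0 kcal/mol at PBE0-D3(BJ)/def2-SVP and 22.1 kcal/mol at ωB97M-V/def2-TZVP. Set against the level of the geometry, from B3LYP-D3(BJ)/def2-SVP to B3LYP/6-31G(d)//B3LYP-D3(BJ)/def2-SVP the barrier, counted from the separated molecules, rises by 7.5 kcal/mol; both barriers are in electronic energy in the gas phase. In the second comparison, from B3LYP-D3(BJ)/def2-SVP to B3LYP-D3(BJ)/6-31G(d)//B3LYP-D3(BJ)/def2-SVP the barrier, counted from the separated molecules, falls by 2.1 kcal/mol; both barriers are in electronic energy in the gas phase. In the third comparison, from B3LYP-D3(BJ)/def2-SVP to PBE0-D3(BJ)/def2-SVP//B3LYP-D3(BJ)/def2-SVP the barrier, counted from the separated molecules, falls by 3.4 kcal/mol; both barriers are in electronic energy in the gas phase.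

What does a continuum around the molecules do to the barrier? For the first model, the barrier, counted from the separated molecules, moves by 0.8 kcal/mol on the way from the gas phase into a conductor-like polarizable continuum model of acetonitrile, at B3LYP-D3(BJ)/def2-SVP, in electronic energy: the two values count as about the same. For the second model, the barrier, counted from the separated molecules, moves by 0.7 kcal/mol on the way from the gas phase into the SMD (solvation model based on density) continuum model of acetonitrile, at B3LYP-D3(BJ)/def2-SVP, in electronic energy: the two values count as about the same. The third case reads alike in form: the barrier, counted from the separated molecules, moves by 0.4 kcal/mol on the way from the gas phase into a conductor-like polarizable continuum model of toluene, at B3LYP-D3(BJ)/def2-SVP, in electronic energy: the two values count as about the same. In the fourth case, the barrier, counted from the separated molecules, moves by 0.6 kcal/mol on the way from the gas phase into the SMD (solvation model based on density) continuum model of toluene, at B3LYP-D3(BJ)/def2-SVP, in electronic energy: the two values count as about the same.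

Where does the step lead? The path has a reaction energy that comes to 10.9 kcal/mol between the minima at the two ends of the path, in electronic energy at B3LYP-D3(BJ)/def2-SVP in the gas phase. The path has a reaction energy that comes to 4.5 kcal/mol between the minima at the two ends of the path, in electronic energy at ωB97M-V/def2-TZVP//B3LYP-D3(BJ)/def2-SVP in the gas phase.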